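Student's question: how high is the barrier of this step, when one saddle point seems to carry so many numbers?

Look first at what sits on the reacting atoms in `O=[N+]([O-])c1cccc([C:4]#[N+:7][O-:3])c1.C[C:2]#[CH:8]>>C[c:2]1[c:4](-c2cccc([N+](=O)[O-])c2)[n:7][o:3][cH:8]1`. C4 carries the aryl ring with its nitro group and is bonded to N7, which is bonded to O3. On the other molecule, C2 carries the methyl group and C8 carries the hydrogen at the end of the triple bond. C4-C2 forms and O3-C8 forms, and a ring of five atoms closes. The step drawn here, read from left to right, is a 1,3-dipolar cycloaddition of a nitrile oxide to an alkyne.

Before any number, think about what the drawing suggests. The forecaster reasoned that an aromatic five-membered ring made from a triple bond should lie strongly downhill of the reactants. The forecaster thought that conjugation with the aryl ring should stabilise the dipole and trim the energy released. The forecaster argued that the nitro group should make the dipole somewhat more reactive toward the alkyne. The forecaster judged this orientation to be the less favourable one for the pair, which should add to the barrier.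

Now we can put a number on it. The level is ωB97M-V/def2-TZVP//B3LYP-D3(BJ)/def2-SVP in the gas phase and the energies are given in electronic energy, unless something else is named; a barrier is counted from the separated molecules. The calculation finds a barrier of 16.7 kcal/mol in electronic energy above the separated molecules at ωB97M-V/def2-TZVP//B3LYP-D3(BJ)/def2-SVP in the gas phase. On the height of the climb, the blind forecast of 13.5 kcal/mol for the barrier in electronic energy above the separated molecules at ωB97M-V/def2-TZVP//B3LYP-D3(BJ)/def2-SVP in the gas phase came out 3.2 kcal/mol too low.

Let us keep the same saddle point and change the kind of energy, one rung at a time. Next on the ladder comes a barrier of 17.5 kcal/mol in electronic energy with zero-point energy above the separated molecules at ωB97M-V/def2-TZVP//B3LYP-D3(BJ)/def2-SVP in the gas phase. The enthalpy of activation is the heat content of the saddle point minus that of the separated molecules, with zero-point and thermal motion counted in. Here the ladder reaches a barrier of 17.0 kcal/mol in enthalpy above the separated molecules at ωB97M-V/def2-TZVP//B3LYP-D3(BJ)/def2-SVP in the gas phase. The following rung brings a barrier of 28.5 kcal/mol in free energy (harmonic, 1 atm) above the separated molecules at ωB97M-V/def2-TZVP//B3LYP-D3(BJ)/def2-SVP in the gas phase. A different treatment of the soft vibrations gives a barrier of 29.2 kcal/mol in free energy (low modes after Grimme, 1 atm) above the separated molecules at ωB97M-V/def2-TZVP//B3LYP-D3(BJ)/def2-SVP in the gas phase. With the other standard state, the two read as a barrier of 26.6 kcal/mol in free energy (harmonic, 1 M) above the separated molecules at ωB97M-V/def2-TZVP//B3LYP-D3(BJ)/def2-SVP in the gas phase and a barrier of 27.3 kcal/mol in free energy (low modes after Grimme, 1 M) above the separated molecules at ωB97M-V/def2-TZVP//B3LYP-D3(BJ)/def2-SVP in the gas phase.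

Now hold the geometries still and change the method instead. The barrier in electronic energy above the separated molecules in the gas phase, always with the saddle point and the minima on both sides as optimised at B3LYP-D3(BJ)/def2-SVP, comes to 12.8 kcal/mol at B3LYP-D3(BJ)/def2-SVP, 17.2 kcal/mol at B3LYP/6-31G(d), 15.0 kcal/mol at B3LYP-D3(BJ)/def2-TZVP and 16.7 kcal/mol at ωB97M-V/def2-TZVP. For the first comparison, set against B3LYP-D3(BJ)/def2-SVP, B3LYP/6-31G(d)//B3LYP-D3(BJ)/def2-SVP raises the barrier, counted from the separated molecules, by 4.4 kcal/mol, both in electronic energy in the gas phase. For the second, set against B3LYP-D3(BJ)/def2-SVP, B3LYP-D3(BJ)/def2-TZVP//B3LYP-D3(BJ)/def2-SVP raises the barrier, counted from the separated molecules, by 2.2 kcal/mol, both in electronic energy in the gas phase.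

Finally, let us see where the step leads. The path ends with a -77.9 kcal/mol reaction energy in electronic energy between the minima at the two ends of the path at ωB97M-V/def2-TZVP//B3LYP-D3(BJ)/def2-SVP in the gas phase. Beside it stands a -72.6 kcal/mol reaction energy in electronic energy between the minima at the two ends of the path at B3LYP-D3(BJ)/def2-SVP in the gas phase. The two sides also carry a -83.2 kcal/mol reaction energy in electronic energy between the separate, relaxed molecules of the two sides at ωB97M-V/def2-TZVP//B3LYP-D3(BJ)/def2-SVP in the gas phase. The blind forecast of -63.0 kcal/mol for the reaction energy in electronic energy between the separate, relaxed molecules of the two sides at ωB97M-V/def2-TZVP//B3LYP-D3(BJ)/def2-SVP in the gas phase came out 20.2 kcal/mol too high.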